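What happens to the bonds of this tetrazole when it loses dinitrogen, and how far does the barrier of the step depend on the level of theory?

Start with the drawing, `C[c:4]1[n:2][n:1][n:7](-c2ccc(-c3cccc(F)c3)cc2)[n:6]1>>C[C:4]#[N+:6][N-:7]c1ccc(-c2cccc(F)c2)cc1.[N:2]#[N:1]`, and with what sits on the reacting atoms: C4 bears a methyl group, N7 bears an aryl group, and N1, N2 and N6 bear no substituent. As drawn, from left to right, this step is a loss of dinitrogen from a 2,5-disubstituted tetrazole to a nitrile imine.

The tetrazole ring of the reactant has five atoms, one carbon and four nitrogens. Walk round it from the carbon that bears the methyl group: C4 is bonded to N2, N2 to N1, N1 to N7, N7 to N6, and N6 back to C4. The aryl group on N7 is a benzene ring joined at its para position to a second benzene ring, and that second ring carries one fluorine atom meta to the link between the two rings. None of the bonds of the second ring or its fluorine changes in this step.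

Two ring bonds break, C4-N2 and N7-N1. These are the two bonds that tie the pair N1 and N2 into the ring, so that pair leaves as dinitrogen, `[N:2]#[N:1]`, with N1-N2 as its triple bond. The remaining three ring atoms stay joined as an open chain in `C[C:4]#[N+:6][N-:7]c1ccc(-c2cccc(F)c2)cc1`. There C4-N6 stands as a triple bond, C4 bears the methyl group, N6 carries a formal positive charge, and N7 carries a formal negative charge and the aryl group.

Barriers from the reactant at its lowest located minimum, in electronic energy, in the gas phase, on geometries optimised at B3LYP-D3(BJ)/def2-SVP. At B3LYP/def2-SVP this step's barrier is 38.6 kcal/mol, at B3LYP-D3(BJ)/def2-SVP 38.7 kcal/mol: a move by +0.1 kcal/mol. The class's own record, 171 steps computed alike: a median move of -0.1 kcal/mol, eight of ten from -0.6 kcal/mol to +0.2 kcal/mol: this step lies inside that span. The class's median move, -0.1 kcal/mol, is small: what counts on a next step of this class computed alike is the allowance: the barrier at B3LYP/def2-SVP with the median added came within 0.5 kcal/mol of the barrier at B3LYP-D3(BJ)/def2-SVP in eight of ten or more of these steps. On this step itself 38.6 kcal/mol with the median added gives 38.5 kcal/mol, 0.2 kcal/mol from the 38.7 kcal/mol at B3LYP-D3(BJ)/def2-SVP: within that allowance; without the median added the miss is 0.1 kcal/mol; this step is itself among the 171 steps counted.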